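`CO[CH:3](OC)[C:8](=O)[N:7]=[N+:9]=[N-:5]`

The one bond to make is C3-N7 and the two to break are C3-C8 and N7-N9, with the atoms labelled in `CO[CH:3](OC)[C:8](=O)[N:7]=[N+:9]=[N-:5]>>CO[CH:3](OC)[N:7]=[C:8]=O.[N:9]#[N:5]`. The step drawn here, read from left to right, is a Curtius rearrangement. On the left stands a single molecule, the acyl azide `CO[CH:3](OC)[C:8](=O)[N:7]=[N+:9]=[N-:5]`. Its carbonyl carbon C8 carries an oxygen by a double bond and has two single-bonded neighbours, C3 and N7. C3 is an acetal carbon: it bears one hydrogen and two methoxy groups. N7 starts a chain of three nitrogens, N7, N9 and N5, drawn with a plus charge on N9 and a minus charge on N5. N7 has a single bond to C8 and a double bond to N9. On the right stand two molecules. One is the isocyanate `CO[CH:3]([N:7]=[C:8]=O)OC`, in which N7 has a single bond to C3 and a double bond to C8, and C8 has its second double bond to the oxygen. The other is dinitrogen, `[N:9]#[N:5]`, made of N9 and N5 alone. C3 leaves C8 and passes to N7, as N7 parts from N9. C8-N7 rises to a double bond. N9-N5, drawn double in the azide, rises to a triple bond. Neither product carries a formal charge. The comparison is of electronic energies in the gas phase; only the level of the energy changes: the geometries are those of B3LYP-D3(BJ)/def2-SVP; by reaction energy is meant the difference between the separate, relaxed molecules of the two sides. At B3LYP-D3(BJ)/def2-SVP this step's reaction energy is -51.6 kcal/mol; at B3LYP-D3(BJ)/def2-TZVP it is -56.9 kcal/mol; the shift is -5.3 kcal/mol. For this class (224 counted steps), the shift has a median of -4.8 kcal/mol, eight of ten from -5.4 kcal/mol to -4.5 kcal/mol; among those counted, this step lies inside that span. Given a further step of the class, the estimate of the reaction energy at B3LYP-D3(BJ)/def2-TZVP is the value at B3LYP-D3(BJ)/def2-SVP less 4.8 kcal/mol, with a margin of 0.6 kcal/mol (how far the span above reaches from its median); such a margin covers the move from one level to the other and says nothing of the error left at the second. Applied to this step, the rule turns -51.6 kcal/mol into -56.4 kcal/mol (less 4.8 kcal/mol), against -56.9 kcal/mol at B3LYP-D3(BJ)/def2-TZVP; the difference, 0.5 kcal/mol, is inside the margin.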